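`CC(C)(C)[C:3]1=[C:9](C)[CH2:6][CH:4]=[CH:10][CH2:1]1`

The reacting carbons C1 and C6 are the methylene carbons of the ring, each bearing two hydrogens, and the substituents stand right beside them: a tert-butyl group on C3, which is bonded to C1, and a methyl group on C9, which is bonded to C6, in `CC(C)(C)[C:3]1=[C:9](C)[CH2:6][CH:4]=[CH:10][CH2:1]1>>CC(C)(C)[c:3]1[c:9](C)[cH:6][cH:4][cH:10][cH:1]1.[H][H]`. As drawn, from left to right, this step is a loss of dihydrogen from a cyclohexa-1,4-diene to an arene.

Where do the reacting carbons stand relative to each other? C1 and C6 lie across the six-membered ring from each other, with C3 and C9 on one side between them and C10 and C4 on the other.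

Which bonds to hydrogen change? The C1-H1 bond breaks, the C6-H6 bond breaks, and H1-H6 forms as a new bond.

What happens in the ring? C1-C3, C1-C10, C9-C6 and C6-C4 are drawn single in the reactant, and each gains double-bond character. C3-C9 and C4-C10 are drawn double in the reactant, and each loses double-bond character.

What are the products? One is dihydrogen. The other, `Cc1ccccc1C(C)(C)C`, is a benzene ring bearing a methyl group and, on the neighbouring carbon, a tert-butyl group.

The structures are the gas-phase ones throughout, and a solvent model is laid on them in single-point calculations; every barrier is taken from the reactant at its lowest located minimum; every barrier here is an electronic energy at B3LYP-D3(BJ)/def2-SVP. The barrier of this step is 43.3 kcal/mol in the gas phase, 43.1 kcal/mol in a conductor-like polarizable continuum model of toluene: a change of -0.2 kcal/mol. With 117 steps of this class counted, the median of the shifts is -0.2 kcal/mol, and -0.3 kcal/mol to -0.1 kcal/mol is the span of eight in ten; this step, itself counted, lies within that span. With a further step of the class in view, the estimate of the barrier in the conductor-like model of toluene is the value in the gas phase less 0.2 kcal/mol, plus or minus 0.1 kcal/mol (so far does the span reach from its median); the margin is on the shift alone, not on how true the continuum model is. For the step at hand, 43.3 kcal/mol less 0.2 kcal/mol gives 43.1 kcal/mol, the very value computed in the conductor-like model of toluene, to the tenth; without the 0.2 kcal/mol of the rule the gap is 0.2 kcal/mol.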